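In the reaction `O=[C:8]1[O:6][CH2:7][C@H:4]1Cl>>O=[C:8]=[CH:4]Cl.[O:6]=[CH2:7]`, C4 bears a chlorine atom and a hydrogen and stands next to the carbonyl carbon C8, while C7 is a methylene carbon bonded to the ring oxygen O6. The step drawn here, read from left to right, is a [2+2] cycloreversion of a beta-lactone to a ketene and a carbonyl compound. The reactant `O=[C:8]1[O:6][CH2:7][C@H:4]1Cl` is a single molecule with a ring of four atoms, three of them carbon and one oxygen. The product side holds two separate molecules: the ketene `O=[C:8]=[CH:4]Cl`, made up of the carbonyl oxygen, C8 and C4 with its chlorine atom and hydrogen, and formaldehyde `[CH2:7]=[O:6]`, made up of O6 and C7 with two hydrogens. The bonds C4-C7 and O6-C8 break, and these are the two ring bonds that join the two fragments. C4-C8 rises to a double bond. C7-O6 rises to a double bond. In the ketene, C8 carries two double bonds, one to C4 and one to its oxygen. C4 is a stereocentre in the reactant as drawn and carries a double bond in the ketene. The energies are electronic, in the gas phase; each reaction energy is taken between the separate, relaxed molecules of the two sides; both levels are run on one set of geometries, from B3LYP-D3(BJ)/def2-SVP. This step's reaction energy reads 37.5 kcal/mol at B3LYP/def2-SVP and 40.7 kcal/mol at B3LYP-D3(BJ)/def2-SVP; that is a shift of +3.2 kcal/mol. Within the class, over 167 counted steps, the shift has a median of +5.4 kcal/mol, eight of ten from +3.8 kcal/mol to +6.6 kcal/mol; this step is among those counted and lies under that span. Given a further step of the class, its reaction energy at B3LYP/def2-SVP plus 5.4 kcal/mol stands for the one at B3LYP-D3(BJ)/def2-SVP; the margin is 1.6 kcal/mol, that span's farthest reach from its median; such a margin covers the move from one level to the other and says nothing of the error left at the second. This step by the rule: 37.5 kcal/mol plus 5.4 kcal/mol comes to 42.9 kcal/mol, against 40.7 kcal/mol at B3LYP-D3(BJ)/def2-SVP, 2.2 kcal/mol away, outside the margin.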